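Question: for the step `CCC(=O)[C:7]#[N+:6][S-:2].Fc1cccc([CH:8]=[O:5])c1>>CCC(=O)[C:7]1=[N:6][S:2][O:5][C@@H:8]1c1cccc(F)c1`, how high is the barrier, and how far does that number differ from one level of theory to the next?

Answer: two bonds have to form, C7-C8 and S2-O5, and neither exists on the left-hand side. No pair of bonded atoms loses its connection altogether. C7-N6 is drawn triple on the left and double on the right, and C8-O5 drops to a single bond. On the left, N6 carries a positive formal charge and S2 a negative one; the product is drawn with no formal charges. C7 bears the ketone group, and C8 bears the fluorophenyl ring and a hydrogen. N6 stays bonded to S2. The product therefore holds a five-membered ring made of C7, N6, S2, O5 and C8.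

The step drawn here, read from left to right, is a 1,3-dipolar cycloaddition of a nitrile sulfide to a carbonyl group. This way round is one of two ways in which these two partners could add; calculation alone does not settle which way such partners take in an experiment.

Two questions are open. How high does the saddle point stand above the separated molecules, and what does the reaction energy come to? And how far do these two numbers differ from level to level? The saddle point and the minima on both sides were optimised at B3LYP-D3(BJ)/def2-SVP, and every other level named here is a single point on those geometries.

Unless something else is named, barriers are counted from the separated molecules and given in electronic energy, in the gas phase, at B3LYP-D3(BJ)/def2-SVP. The geometry's own level yields a barrier of 10.4 kcal/mol above the separated molecules, in electronic energy at B3LYP-D3(BJ)/def2-SVP in the gas phase. For the step as a whole, the calculation arrives at a -17.0 kcal/mol reaction energy between the separate, relaxed molecules of the two sides, in electronic energy at B3LYP-D3(BJ)/def2-SVP in the gas phase.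

The first stop is the geometry's own level with the dispersion term taken out. What stands there for the barrier? The answer is a barrier of 20.2 kcal/mol above the separated molecules, in electronic energy at B3LYP/def2-SVP//B3LYP-D3(BJ)/def2-SVP in the gas phase. The step as a whole comes to a -8.1 kcal/mol reaction energy between the separate, relaxed molecules of the two sides, in electronic energy at B3LYP/def2-SVP//B3LYP-D3(BJ)/def2-SVP in the gas phase. At B3LYP-D3(BJ)/def2-SVP, in electronic energy, the D3(BJ) dispersion term lowers the barrier, counted from the separated molecules, by 9.8 kcal/mol.

Another basis set comes next. This single point brings a barrier of 20.4 kcal/mol above the separated molecules, in electronic energy at B3LYP/6-31G(d)//B3LYP-D3(BJ)/def2-SVP in the gas phase. Its figure for the step as a whole is a -9.1 kcal/mol reaction energy between the separate, relaxed molecules of the two sides, in electronic energy at B3LYP/6-31G(d)//B3LYP-D3(BJ)/def2-SVP in the gas phase. Set against the geometry's own level, going from B3LYP-D3(BJ)/def2-SVP to B3LYP/6-31G(d)//B3LYP-D3(BJ)/def2-SVP, in electronic energy in the gas phase, raises the barrier, counted from the separated molecules, by 10.0 kcal/mol.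

Now the functional changes, with the basis set and the dispersion term kept. Here the calculation has a barrier of 8.9 kcal/mol above the separated molecules, in electronic energy at PBE0-D3(BJ)/def2-SVP//B3LYP-D3(BJ)/def2-SVP in the gas phase. The two sides of the step are separated by a -24.2 kcal/mol reaction energy between the separate, relaxed molecules of the two sides, in electronic energy at PBE0-D3(BJ)/def2-SVP//B3LYP-D3(BJ)/def2-SVP in the gas phase. As for the shift, going from B3LYP-D3(BJ)/def2-SVP to PBE0-D3(BJ)/def2-SVP//B3LYP-D3(BJ)/def2-SVP, in electronic energy in the gas phase, lowers the barrier, counted from the separated molecules, by 1.5 kcal/mol.

The last level differs in both functional and basis set. Its single point delivers a barrier of 14.6 kcal/mol above the separated molecules, in electronic energy at ωB97M-V/def2-TZVP//B3LYP-D3(BJ)/def2-SVP in the gas phase. For the whole step it returns a -29.7 kcal/mol reaction energy between the separate, relaxed molecules of the two sides, in electronic energy at ωB97M-V/def2-TZVP//B3LYP-D3(BJ)/def2-SVP in the gas phase. Finally, going from B3LYP-D3(BJ)/def2-SVP to ωB97M-V/def2-TZVP//B3LYP-D3(BJ)/def2-SVP, in electronic energy in the gas phase, raises the barrier, counted from the separated molecules, by 4.2 kcal/mol.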